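`C[Se@:2](=[O:6])[C:5]1(C#N)CCC[CH2:1]1`

A: Start with the ring of five atoms in which the bonds change: C1, C5, Se2, O6 and H1. The step as drawn is `C[Se@:2](=[O:6])[C:5]1(C#N)CCC[CH2:1]1>>C[Se:2][OH:6].N#C[C:5]1=[CH:1]CCC1`.

B: As drawn, from left to right, this step is a selenoxide syn elimination.

B: Which bonds must change inside that ring?

A: Read it off the drawing. On the left, C5 carries the selenium, the cyano group and two ring neighbours, and one of those neighbours is C1, which carries H1. Se2 carries a methyl group and O6. H1-O6 forms, H1-C1 breaks and C5-Se2 breaks. C1-C5 rises to a double bond, and Se2-O6 drops to a single bond. On the right stand `C[Se:2][OH:6]` and `N#C[C:5]1=[CH:1]CCC1`. Se2 keeps its methyl group and O6, which now carries the former H1; C1 and C5 stay in the ring, with the cyano group on C5.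

B: So H1 moves from C1 to O6, and Se2 parts from C5 in the same step.

A: Yes. Now to the calculation: the level is B3LYP-D3(BJ)/def2-SVP in the gas phase, the energies are given in electronic energy and a barrier is counted from the minimum at the reactant end of the path, unless something else is named. The charges are IAO charges and the bond orders are of Wiberg's kind, in the IAO basis.

B: Where do H1-O6, H1-C1 and C5-Se2 stand close to the reactant end of the stretch?

A: Once 3% of the stretch of the path in which the bonds change lies behind, the electronic energy at B3LYP-D3(BJ)/def2-SVP in the gas phase has come to 4.4 kcal/mol above the minimum at the reactant end of the path; H1-O6 measures 2.06 Å (bond order 0.05), H1-C1 measures 1.11 Å (0.90), C5-Se2 measures 2.25 Å (0.65).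

B: Where does the transition state lie?

A: 56% of the stretch of the path in which the bonds change lies before the transition state.

B: How high does it stand?

A: The calculation gives a barrier of 15.9 kcal/mol above the minimum at the reactant end of the path, in electronic energy at B3LYP-D3(BJ)/def2-SVP in the gas phase. Beside that stands a barrier of 26.7 kcal/mol above the minimum at the reactant end of the path, in electronic energy at ωB97M-V/def2-TZVP//B3LYP-D3(BJ)/def2-SVP in the gas phase.

B: How far have the three forming and breaking bonds come at that saddle point?

A: At the transition state the three forming and breaking bonds stand, on average, at 46% of their change in bond order; under 40% counts as early and over 60% as late, so it is central; the per cent of the stretch measures something else, the place on the way.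

B: Which has come further there, H1-C1 or H1-O6?

A: At the transition state, H1-C1 and H1-O6 are about equally far along.

B: And along the path, do H1-C1 and H1-O6 change together or one after the other?

A: Along the path H1-C1 and H1-O6 change together.

B: Where in the stretch does C5-Se2 reach the midpoint of its change?

A: C5-Se2 has made half of its change by 54% of the stretch of the path in which the bonds change. Along the path the bonds change in one stage.

B: Where do H1-O6, H1-C1 and C5-Se2 stand toward the close of the stretch?

A: Once 99% of the stretch of the path in which the bonds change lies behind, the electronic energy at B3LYP-D3(BJ)/def2-SVP in the gas phase has come to 1.9 kcal/mol below the minimum at the reactant end of the path; H1-O6 measures 0.98 Å (bond order 0.81), H1-C1 measures 1.91 Å (0.06), C5-Se2 measures 2.91 Å (0.06). At 99% of that stretch the path is not yet at its end: the energy there lies 7.6 kcal/mol above the minimum at the product end of the path. The step has a reaction energy that comes to -9.5 kcal/mol between the minima at the two ends of the path, in electronic energy at B3LYP-D3(BJ)/def2-SVP in the gas phase.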